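The bonds to reckon with in `[F:2][C:4][F:6].CCOC(=O)C(C)(C)[C:5]#[CH:1]>>CCOC(=O)C(C)(C)[C:5]1=[CH:1][C@@:4]1([F:2])[F:6]` are C4-C1 and C4-C5, the two that have to be made, and C1-C5, which is drawn as a triple bond on the left and as a double bond on the right. As drawn, from left to right, this step is an addition of a singlet carbene to an alkyne (a cyclopropene forms).

Take the partners one at a time. The carbene `[F:2][C:4][F:6]` is a single carbon, C4, holding two fluorines, F2 and F6, and nothing else. Those two fluorines stay on C4 in the product, and F2-C4 and C4-F6 are drawn as single bonds on both sides. The alkyne `[CH:1]#[C:5]C(C)(C)C(=O)OCC` is a terminal one. Its end carbon, C1, carries one hydrogen. Its inner carbon, C5, carries a quaternary carbon, and that carbon holds two methyl groups and the carbonyl carbon of an ethyl ester. So the ester group is not on the triple bond itself: one carbon stands between it and C5. The two ends of the triple bond differ as drawn, with a hydrogen on C1 and a carbon bearing no hydrogen on C5. None of the bonds in the ester group or the methyl groups is among those that change.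

Now the product. The cyclopropene `CCOC(=O)C(C)(C)[C:5]1=[CH:1][C:4]1([F:2])[F:6]` has a three-membered carbon ring. In it, C4 is joined to C1 and to C5, and C1 and C5 are joined by the double bond of the ring. C4 goes from two bonds as drawn to four, while C1 and C5 each take on one new bond to C4. C1 still has its hydrogen, and C5 still has the quaternary carbon with its ester and methyl groups. Every atom of the two partners ends up in the one product, and no by-product is drawn. No bond is drawn as broken anywhere in the step. What the drawing asks of a chemist is simple to state: one carbon atom goes onto both ends of one triple bond.

Counted from the complex of the two partners, the energies are electronic, at B3LYP-D3(BJ)/def2-SVP in the gas phase; how far a bond has come is measured by the share made of its change in Wiberg bond order from end to end of the path. 7.7 kcal/mol up to the saddle point, -53.7 kcal/mol from end to end of the path. The saddle point has C4-C1 at 2.51 Å (bond order 0.36) and C4-C5 at 1.94 Å (bond order 0.42). On the mean the two forming bonds have come 37% of their way at the saddle point; the 141 steps of its class computed alike show a median of 26%, eight of ten between 19% and 36%: this step lies at the upper edge of that span, within a point of its end. Cut in two at their median reaction energy, -64.2 kcal/mol, these steps part so: the more downhill half has its saddle points at a median of 25%, the other half at 31%: in this class the bonds have come less far at the saddle points of the more downhill steps; this step is of the less downhill half. From class to class: of the 159 classes computed alike, the third whose median reaction energies are the most downhill (-108.0 kcal/mol to -34.6 kcal/mol) has its classes' saddle points at a median of 26%, the middle third 39%, the third at the uphill end (-9.5 kcal/mol to +38.3 kcal/mol) 51%; this step's class, at -64.2 kcal/mol, is of the first third; for related steps textbooks know this direction, the more downhill the earlier the saddle point, as the Hammond postulate. Within 10 points of the median of this step's class: there lie eight of ten or more of its steps, and so much a next step of the class has to allow for; less far the more downhill that next step is.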